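Notes for later, on one step. The forecaster had the structures, the bonds that change, the level, the medium and the question asked; it had no number of the calculation.

The reaction as drawn: `[CH3:1][OH:5].COC(OC)C(C)(C)[CH:6]=[O:7]>>[CH2:1]=[O:5].COC(OC)C(C)(C)[CH2:6][OH:7]`. As drawn, from left to right, this step is an uncatalysed transfer of two hydrogens from an alcohol to a carbonyl group. Partner A is `[CH3:1][OH:5]`, which bears H1, C1, O5 and H5, and partner B is `COC(OC)C(C)(C)[CH:6]=[O:7]`, which bears C6 and O7.

Reading the drawing: in partner A, C1 carries H1 and O5, and O5 carries H5. In partner B, C6 is the carbonyl carbon, double-bonded to O7 and joined to a quaternary carbon with two methyl groups and a dimethoxymethyl group. H1 moves from C1 to C6 and H5 moves from O5 to O7, so H1-C6 and H5-O7 form while H1-C1 and O5-H5 break. C1-O5 rises to a double bond and C6-O7 drops to a single bond.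

The forecaster reasoned that this neutral transfer was costly, with only weak polarization of the partners to assist. The forecaster thought the quaternary carbon next to C6 would reduce the electrophilicity of C6 and push the barrier up. The forecaster judged the overall change to be roughly thermoneutral to mildly uphill, so it expected the transition state near the middle of the path. The forecaster assumed that the carbon-side transfer would be somewhat less advanced than the oxygen-side transfer, and it reasoned that oxygen-hydrogen bonds rearranged more readily than carbon-hydrogen ones. It expected H5-O7 to be the shorter of the two forming distances at the transition state.

Now the energies. The level is ωB97X-D/def2-SVP//B3LYP-D3(BJ)/def2-SVP in the gas phase and the energies are given in electronic energy, unless something else is named; a barrier is counted from the complex of the two partners. Overall the step has a reaction energy of 5.8 kcal/mol in electronic energy between the minima at the two ends of the path at ωB97X-D/def2-SVP//B3LYP-D3(BJ)/def2-SVP in the gas phase. The cost of distortion comes in here: the electronic distortion energy of partner B at B3LYP-D3(BJ)/def2-SVP in the gas phase, 17.0 kcal/mol, is smaller than that of partner A, 48.1 kcal/mol. Against that stands an electronic interaction energy of -46.2 kcal/mol between the two distorted partners at the transition state at B3LYP-D3(BJ)/def2-SVP in the gas phase. The 48.1 kcal/mol of electronic energy to distort partner A, the 17.0 kcal/mol of electronic energy to distort partner B and the electronic interaction energy of -46.2 kcal/mol between them add up to the barrier of 18.9 kcal/mol in electronic energy above the separated molecules at B3LYP-D3(BJ)/def2-SVP in the gas phase. The climb from the complex comes out as a barrier of 32.1 kcal/mol in electronic energy above the complex of the two partners at ωB97X-D/def2-SVP//B3LYP-D3(BJ)/def2-SVP in the gas phase. The blind forecast of 45.0 kcal/mol for the barrier in electronic energy above the complex of the two partners at ωB97X-D/def2-SVP//B3LYP-D3(BJ)/def2-SVP in the gas phase lies 12.9 kcal/mol over the calculated value.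

Next, the geometry. The path runs in one stage, and the saddle point has a single imaginary frequency of 1499i cm-1. On the carbon side the optimised structure has H1-C6 at 1.34 Å at the transition state, against H1-C6 at 1.10 Å at the product end of the path. The blind forecast of 1.35 Å for H1-C6 at the transition state is 0.01 Å longer than the calculated value and counts as a hit. On the oxygen side the structure has H5-O7 at 1.19 Å, against H5-O7 at 0.97 Å at the product end of the path. The blind forecast of 1.10 Å for H5-O7 at the transition state is 0.09 Å shorter than the calculated value and counts as a hit. The two bonds that break start from H1-C1 at 1.11 Å at the reactant end of the path and O5-H5 at 0.97 Å, and the saddle point has H1-C1 at 1.35 Å at the transition state and O5-H5 at 1.20 Å.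

Then the electrons. Definitions for these notes: by bond order is meant the Wiberg bond order in the IAO basis, by charge the IAO charge, at B3LYP-D3(BJ)/def2-SVP. Partner A has given up 0.21 e of charge at the transition state, and partner B has taken up 0.21 e of charge at the transition state. For the frontier orbitals, the gap from the HOMO of partner B to the LUMO of partner A at B3LYP-D3(BJ)/def2-SVP, 8.3 eV, is larger than the gap from the HOMO of partner A to the LUMO of partner B at B3LYP-D3(BJ)/def2-SVP, 6.5 eV.

How far has each bond come? The bond order of H1-C6 at the transition state, 0.47, and that of H5-O7, 0.44, are about the same, and the bond order of H1-C1 at the transition state, 0.47, and that of O5-H5, 0.43, are about the same. The two carbon-oxygen bonds carry a bond order of 1.34 for C1-O5 at the transition state and a bond order of 1.30 for C6-O7. The four forming and breaking bonds have made 51% of their change in bond order on average, with a synchronicity of 0.99 at the transition state. The blind forecast that the transition state would be central holds: the transition state is central.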